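Question: for the fragmentation `C[CH:5](C)[C:4](=O)[CH2:6][CH:1]=O>>C[CH:5](C)[CH:1]=O.O=[C:4]=[CH2:6]`, how high is the barrier, how long are the two breaking bonds at the saddle point, and where along the path does the saddle point lie?

The forecaster thought at once of a migration. It pictured the isopropyl carbon C5 leaving the ketone carbon C4 and arriving at the aldehyde carbon C1. The structures as drawn say this much: in `C[CH:5](C)[C:4](=O)[CH2:6][CH:1]=O` C5 is bonded to C4, C4 to the methylene carbon C6, and C6 to C1. The products are `C[CH:5](C)[CH:1]=O` and `O=[C:4]=[CH2:6]`. C5-C1 forms. C5-C4 breaks, and C6-C1 breaks. The reacting atoms C5, C4, C6 and C1 make up a ring of four atoms at the transition state.

The forecaster reasoned that a shift of this kind through so small a cyclic array should be disfavoured by orbital symmetry. It expected the climb to exceed that of fragmentations running through six centres. Against this the forecaster argued that several features should ease the cost. The two methyl groups on C5 were expected to stabilise any radical-like or cation-like character developing on the migrating carbon. The carbonyl oxygen on C4 was thought to help that carbon as its bond to C5 stretches. The forecaster judged that the cumulated product would be an unusually stable way to end that fragment. The aldehyde carbon C1 was expected to be receptive to the incoming C5. The forecaster concluded that these helps should pull the barrier below the value it would otherwise have named.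

On geometry, the forecaster expected both breaking bonds to be stretched but not cleaved. It reasoned that the secondary carbon should let go more readily, so that C5-C4 should be the somewhat longer of the two. The forecaster inferred that the saddle point should lie midway along the path, since two bonds break and only one carbon-carbon bond forms.

Now the calculation, starting with the geometry. The optimised starting structure has C5-C4 at 1.53 Å at the reactant end of the path and C6-C1 at 1.52 Å. The optimised saddle point has C5-C4 at 2.29 Å at the transition state. For this distance, the forecast of 2.15 Å for C5-C4 was 0.14 Å too short, which counts as a hit. The other breaking bond appears with C6-C1 at 1.71 Å. The forecast of 2.05 Å for C6-C1 was 0.34 Å too long. The new bond is found with C5-C1 at 1.97 Å, on its way to C5-C1 at 1.51 Å at the product end of the path.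

How far has each bond come? A convention is needed for that: charges are IAO charges and bond orders are Wiberg bond orders in the IAO basis, at B3LYP-D3(BJ)/def2-SVP. By this measure C5-C4 has covered 77% of the way to its product bond order at the transition state, and C6-C1 has covered 32% of the way to its product bond order. For the forming bond, C5-C1 has covered 53% of the way to its product bond order. The bond between C6 and C4 shows a C6-C4 bond order of 1.23. The overall measure is that on average the three forming and breaking bonds stand at 54% of their change in bond order. As to where the saddle point lies, the blind forecast that the transition state would be central holds: the saddle point is central.

What remains is the energy, and its convention comes first: the level is ωB97M-V/def2-TZVP//B3LYP-D3(BJ)/def2-SVP in the gas phase and the energies are given in electronic energy, unless something else is named; a barrier is counted from the minimum at the reactant end of the path. The fragmentation ends with a reaction energy in electronic energy between the minima at the two ends of the path at ωB97M-V/def2-TZVP//B3LYP-D3(BJ)/def2-SVP in the gas phase that comes to 19.2 kcal/mol. The climb to the four-membered saddle point comes out as a barrier in electronic energy above the minimum at the reactant end of the path at ωB97M-V/def2-TZVP//B3LYP-D3(BJ)/def2-SVP in the gas phase that comes to 86.4 kcal/mol. Against that height, the blind forecast of 63.0 kcal/mol for the barrier in electronic energy above the minimum at the reactant end of the path at ωB97M-V/def2-TZVP//B3LYP-D3(BJ)/def2-SVP in the gas phase was 23.4 kcal/mol too low.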